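As drawn, the reactant `C[O:7][C:2](=O)[NH:9][CH2:8]C` is built around the carbonyl carbon C2, which carries a doubly bonded oxygen, the methoxy oxygen O7 and the nitrogen N9. N9 bears one hydrogen and the methylene carbon C8 of an ethyl group; O7 bears a methyl group. The products are `C[O:7][CH2:8]C` and `O=[C:2]=[NH:9]`. Comparing the two sides, C8-O7 forms, while C8-N9 breaks and C2-O7 breaks. The nitrogen keeps its hydrogen on both sides. The reacting atoms C2, O7, C8 and N9 make up a ring of four atoms at the transition state.

What would one expect from the structures alone? The forecaster reasoned that a saturated carbon handed between two heteroatoms inside so small a ring would be costly. It reasoned that C8 would have to be bound weakly to both neighbours at once, and that the lone pairs could not push and pull in line. The forecaster thought that multiple-bond character growing between N9 and C2 would help the breaking side, and that the methyl group on C8 would mildly stabilise positive charge there. Both partial bonds at C8 were expected to be long, with the contact to oxygen expected to be the shorter of the two. The forecaster argued that the oxygen should begin bonding while C8 remained pyramidal toward nitrogen. In terms of bond order, it reasoned that the bond to nitrogen would be the more advanced change at the saddle point.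

Bond orders (Wiberg, IAO basis) and IAO charges are ours, at B3LYP-D3(BJ)/def2-SVP on the geometries of the data set of Grambow, Pattanaik and Green, as is any energy named at that level. The saddle point and the energies at ωB97X-D3/def2-TZVP are that set's own: electronic energies with zero-point energy in the gas phase, each side as the set optimised it, the molecules of a side together as one complex. The set checked that the motion of the imaginary mode fits the bonds that change, and it reports no path followed down from the saddle point.

The optimised saddle point shows 2.04 Å for C8-O7 and 2.24 Å for C8-N9 and 1.45 Å for C2-O7 at the transition state. For the reference values of the two breaking bonds, the calculation has C8-N9 measuring 1.45 Å in the reactant and C2-O7 measuring 1.35 Å. On the forming contact, the blind forecast of 2.05 Å for C8-O7 at the transition state was 0.01 Å too long, which counts as a hit. For the bond to nitrogen, the forecast of 2.10 Å for C8-N9 was 0.14 Å too short, which counts as a hit.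

How far has each bond come? The bond orders answer in shares: C2-O7 has made 23% of its change in bond order. The bond order of C2-O7 at the transition state, 0.79, is larger than that of C8-N9, 0.37. The blind forecast that C8-N9 would be further along than C8-O7 at the transition state holds: at the transition state, C8-N9 is further along than C8-O7; by the shares of their change, 63% for C8-N9 and 34% for C8-O7. The bond that only changes its order has a bond order of 1.46 for N9-C2. Over all three, on average the three forming and breaking bonds stand at 40% of their change in bond order, and the saddle point is central.

Where does the charge sit? On the nitrogen the analysis finds a charge of -0.35 e on N9 in the reactant and a charge of -0.59 e on N9 at the transition state. The migrating carbon has a charge of -0.13 e on C8 in the reactant and a charge of 0.00 e on C8 at the transition state.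

Only now the energies. The computed profile has a barrier above the reactant that comes to 91.1 kcal/mol. Regarding this height, the blind forecast of 60.0 kcal/mol for the barrier was 31.1 kcal/mol too low. The two sides differ by a reaction energy of 19.4 kcal/mol. The way back has a reverse barrier of 71.7 kcal/mol above the products' complex.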